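Student: How high is the barrier for this step, and how much does the number depend on the level of theory?

Tutor: Start with the two molecules and what sits on their reacting atoms. In `C/[CH:1]=[N+:4](/C)[O-:2]`, C1 carries a methyl group and one hydrogen and is double-bonded to N4. N4 carries a formal positive charge, a methyl group and O2, and O2 carries a formal negative charge. In `CC(=O)N(C)C[C:3]#[CH:5]`, C5 is the terminal alkyne carbon with its hydrogen. C3 is the inner alkyne carbon, and a methylene group joins it to a nitrogen bearing a methyl group and an acetyl group.

Now the step as drawn: `C/[CH:1]=[N+:4](/C)[O-:2].CC(=O)N(C)C[C:3]#[CH:5]>>CC(=O)N(C)C[C:3]1=[CH:5][C@H:1](C)[N:4](C)[O:2]1`. As drawn, from left to right, this step is a 1,3-dipolar cycloaddition of a nitrone to an alkyne.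

Two bonds form, C1-C5 and O2-C3. C1-N4 drops to a single bond, and the triple bond C5-C3 appears as a double bond in the product. The product is neutral as drawn and holds a ring of five atoms.

The saddle point and the minima on both sides were optimised at B3LYP-D3(BJ)/def2-SVP in the gas phase. At the saddle point, the reacting atoms C1, C5, C3, O2 and N4 form a ring of five atoms. Two questions are open. How high is the barrier on these structures? And what do other levels give when they are applied as single points to the very same structures?

To keep the numbers straight: energies are given in electronic energy at B3LYP-D3(BJ)/def2-SVP in the gas phase and a barrier is counted from the separated molecules, unless something else is named. The calculation gives a 6.3 kcal/mol barrier in electronic energy above the separated molecules at B3LYP-D3(BJ)/def2-SVP in the gas phase. For the step as a whole, it has a reaction energy that comes to -51.6 kcal/mol in electronic energy between the separate, relaxed molecules of the two sides at B3LYP-D3(BJ)/def2-SVP in the gas phase.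

What does B3LYP-D3(BJ)/6-31G(d) give, with the basis set changed and the structures kept? This single point yields a 5.4 kcal/mol barrier in electronic energy above the separated molecules at B3LYP-D3(BJ)/6-31G(d)//B3LYP-D3(BJ)/def2-SVP in the gas phase. The step as a whole then has a reaction energy that comes to -53.7 kcal/mol in electronic energy between the separate, relaxed molecules of the two sides at B3LYP-D3(BJ)/6-31G(d)//B3LYP-D3(BJ)/def2-SVP in the gas phase. In electronic energy in the gas phase, the change from B3LYP-D3(BJ)/def2-SVP to B3LYP-D3(BJ)/6-31G(d)//B3LYP-D3(BJ)/def2-SVP moves the barrier, counted from the separated molecules, by 0.9 kcal/mol: the two values count as about the same.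

Two levels remain, and each is again a single point on the same structures. The first yields a 12.4 kcal/mol barrier in electronic energy above the separated molecules at ωB97X-D/6-311+G(d,p)//B3LYP-D3(BJ)/def2-SVP in the gas phase. For the step as a whole, we have a reaction energy that comes to -50.2 kcal/mol in electronic energy between the separate, relaxed molecules of the two sides at ωB97X-D/6-311+G(d,p)//B3LYP-D3(BJ)/def2-SVP in the gas phase. In electronic energy in the gas phase, the change from B3LYP-D3(BJ)/def2-SVP to ωB97X-D/6-311+G(d,p)//B3LYP-D3(BJ)/def2-SVP raises the barrier, counted from the separated molecules, by 6.1 kcal/mol.

The last level in the series yields a 13.9 kcal/mol barrier in electronic energy above the separated molecules at ωB97X-D/def2-TZVP//B3LYP-D3(BJ)/def2-SVP in the gas phase. Its value for the whole step is a reaction energy that comes to -49.9 kcal/mol in electronic energy between the separate, relaxed molecules of the two sides at ωB97X-D/def2-TZVP//B3LYP-D3(BJ)/def2-SVP in the gas phase. In electronic energy in the gas phase, the change from B3LYP-D3(BJ)/def2-SVP to ωB97X-D/def2-TZVP//B3LYP-D3(BJ)/def2-SVP raises the barrier, counted from the separated molecules, by 7.6 kcal/mol.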